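`CO[C@@H:5]1[C:7](=O)[CH:4]=[C:2]1c1ccc(Cl)cc1`

C7-C5 is the one bond that has to break in this reaction, and no bond forms between atoms that were unbonded. Three other bonds change their order: C7-C4 rises to a double bond, C2-C5 rises to a double bond, and C4-C2 drops to a single bond. The whole change is `CO[C@@H:5]1[C:7](=O)[CH:4]=[C:2]1c1ccc(Cl)cc1>>CO/[CH:5]=[C:2](/c1ccc(Cl)cc1)[CH:4]=[C:7]=O`. The reactant, `CO[C@@H]1C(=O)C=C1c1ccc(Cl)cc1`, is built on a four-membered carbocycle that holds a ketone and one carbon-carbon double bond. In the labelled drawing, `CO[C@@H:5]1[C:7](=O)[CH:4]=[C:2]1c1ccc(Cl)cc1`, the ring runs through C5, C7, C4 and C2 and closes back on C5. C7 is the ketone carbon, with C5 and C4 as its ring neighbours. C5 is the one saturated ring carbon and the stereocentre of the molecule; it carries a hydrogen and a methoxy group, which therefore stands next to the ketone carbon. C4 carries a hydrogen. C2 carries a para-chlorophenyl group, and this aryl group stands on the ring neighbour of C5. The product, `CO/C=C(\C=C=O)c1ccc(Cl)cc1`, is open-chained, and every atom of the reactant is present in it: the two are isomers. Its labelled form, `CO/[CH:5]=[C:2](/c1ccc(Cl)cc1)[CH:4]=[C:7]=O`, has the carbon chain C5, C2, C4, C7. C7 ends the chain as the central carbon of a ketene group, with its oxygen still attached. C5 forms the other end of the chain, an alkene carbon that keeps its hydrogen and its methoxy group, and the stereocentre is gone. C2 keeps the para-chlorophenyl group and C4 keeps its hydrogen, both inside the chain. As drawn, the methoxy group and the aryl group stand trans across C2-C5. 59 reactions that we have computed ourselves make up a card of this reaction's class: each, as drawn, an electrocyclic ring opening of a cyclobutenone to a vinylketene, each with a path that joins its two ends; all of them have an aryl or hetaryl group as their varied group. At ωB97M-V/def2-TZVP//B3LYP-D3(BJ)/def2-SVP in the gas phase, all energies are electronic; a barrier counts from the minimum at the reactant end of the path. The card's median barrier is 29.2 kcal/mol, and eight of ten of its barriers lie between 24.1 kcal/mol and 37.2 kcal/mol. How far such an estimate carries, the members show: left out in turn and given the median of the others, they are missed by 4.5 kcal/mol on the mean; for 20% of them the estimate lies within two kcal/mol. Made without this reaction, the estimate is 29.1 kcal/mol. The calculation gives a barrier of 37.3 kcal/mol. That lies at the upper edge of the span of the card's middle eight tenths. The estimate is 8.2 kcal/mol too low; this miss is larger than the card's mean error, 4.5 kcal/mol. At the saddle point, for C7-C5 the card's middle eight tenths run from 2.11 Å to 2.17 Å, the card's estimate is 2.13 Å, the calculated length 2.11 Å. As judged by how far its bonds have changed, the saddle point is central.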